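The bonds to be made, and the bonds whose order has to change, are named by the atom labels in `CC(=O)[C:9]#[N+:8][S-:6].CCC[C:4]#[N:1]>>CCC[c:4]1[s:6][n:8][c:9](C(C)=O)[n:1]1`. The step drawn here, read from left to right, is a 1,3-dipolar cycloaddition of a nitrile sulfide to a nitrile. Two bonds form, C9-N1 and S6-C4, and no bond breaks outright as drawn. The nitrile sulfide `CC(=O)[C:9]#[N+:8][S-:6]` has a reacting chain of three atoms: C9 is triply bonded to N8, and N8 is singly bonded to the terminal S6. N8 carries the formal positive charge and S6 the formal negative charge. C9 bears an acetyl group, a carbonyl carbon with a methyl group on it, and that group is the one substituent of this molecule. The partner `CCC[C:4]#[N:1]` is butanenitrile: C4 is triply bonded to the terminal N1, and C4 bears a straight propyl chain. Neither C9 nor C4 carries a hydrogen atom. The new bond C9-N1 joins the carbon end of the nitrile sulfide to the nitrogen of the nitrile. The new bond S6-C4 joins the sulfur end of the nitrile sulfide to the nitrile carbon. The triple bonds C9-N8 and N1-C4 are the two whose order changes: drawn with localised bonds, each stands as a double bond in the product. That product, `CCC[c:4]1[n:1][c:9](C(C)=O)[n:8][s:6]1`, has a new five-membered ring of S6, N8, C9, N1 and C4 and no formal charges; C4 now bears the propyl chain, S6 and N1, while C9 bears the acetyl group, N8 and N1. Counted from the separated molecules; in this class two molecules meet at the saddle point; all at B3LYP-D3(BJ)/def2-SVP in the gas phase, the geometries and harmonic frequencies too. Added here is the change in zero-point energy, the energy that a molecule's vibrations keep even at absolute zero. 2.6 kcal/mol in electronic energy, 3.6 kcal/mol with zero-point energy: a correction of +1.0 kcal/mol. 30 reactions counted for the class: a median correction of +0.9 kcal/mol, four in five between +0.6 kcal/mol and +1.3 kcal/mol. Adding 0.9 kcal/mol to the electronic barrier of each of these reactions gave the one with zero-point energy to within 0.4 kcal/mol in at least four cases in five: the margin to keep. Here: 3.5 kcal/mol by the sum, 3.6 kcal/mol by the calculation: 0.1 kcal/mol apart, inside the margin.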